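In `C=C/[CH:5]=[N+:9](\C)[CH2-:1].C[Se][CH:7]=[CH2:2]>>C=C[C@H:5]1[N:9](C)[CH2:1][C@@H:7]([Se]C)[CH2:2]1` two bonds have to be made: C5-C2 forms and C1-C7 forms. None has to be broken outright. C5-N9, a double bond in the drawing of the ylide, drops to a single bond, and C2-C7, the double bond of the selenium partner, drops to a single bond.

One partner, `C=C/[CH:5]=[N+:9](\C)[CH2-:1]`, is an azomethine ylide: N9 bears the formal positive charge and a methyl group, C1 is a methylene carbon with the formal negative charge, and C5 is a methine carbon carrying a vinyl group. The other partner, `C[Se][CH:7]=[CH2:2]`, is a vinyl selenide: C7 carries the selenium atom, which bears a methyl group, and C2 is the terminal methylene carbon. The two ends of the ylide are the atoms that take up new bonds. Its methylene end is joined to the selenium-bearing carbon, and its vinyl-bearing end is joined to the terminal methylene carbon of the partner.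

The product `C=C[C@H:5]1[N:9](C)[CH2:1][C@@H:7]([Se]C)[CH2:2]1` is a pyrrolidine. Its five-membered ring runs from N9 through C1, C7, C2 and C5 back to N9. Neither formal charge remains in this drawing, and N9 is a neutral amine nitrogen that still bears its methyl group. C5 keeps the vinyl group and C7 keeps the selenium substituent; these two ring carbons are stereocentres as drawn, with C2 between them. C1 and C2 end up as ring methylene carbons. The vinyl double bond appears on both sides of the arrow as it was drawn.

At the saddle point the reacting atoms C5, N9, C1, C7 and C2 form a ring of five atoms, and the arrangement is endo. How high is this saddle point?

No structure was relaxed in a solvent: each number there rests on single points at the gas-phase geometries and is set against the gas phase; energies are electronic, at B3LYP-D3(BJ)/def2-SVP, the barrier counted from the complex of the two partners; 0.5 kcal/mol or less counts as about the same.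

For this endo saddle point the calculation finds a barrier of 1.9 kcal/mol in the gas phase.

The conductor-like model raises the barrier by 0.2 kcal/mol in acetonitrile and raises it by 0.1 kcal/mol in toluene: both count as about the same as in the gas phase.

SMD raises the barrier by 0.3 kcal/mol in acetonitrile and raises it by 0.2 kcal/mol in toluene: both count as about the same as in the gas phase.

Which of the two continuum models is used, the conductor-like one or SMD, moves the barrier by no more than 0.5 kcal/mol for either solvent.

The charges are IAO charges.

The labelled atoms are C5, N9 and C1 of the ylide and C7 and C2 of the vinyl selenide: at them C5-C2 forms, C1-C7 forms, C5-N9 drops to a single bond, C2-C7 drops to a single bond, and N9-C1 stands drawn as a single bond on both sides.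

Signs aside, the labelled atoms bear about as much charge at the transition state as at the reactant end of the path.

Of every 100 steps computed alike whose labelled atoms bear about as much charge, signs aside, at the transition state, acetonitrile in the conductor-like model lowers the barrier in 51, leaves it about the same in 33 and raises it in 16: this step is one of the 33 with about the same barrier; in SMD acetonitrile leaves this step's barrier about the same.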